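Start with what sits around the reacting atoms. In `C1CC1[N+:1](=[CH2:6])[O-:2]` the carbon end C6 is a bare methylene, N1 carries a cyclopropyl ring, and O2 holds the formal negative charge. In `FC(F)(F)[C:3]#[C:4]C(F)(F)F` each of the alkyne carbons C3 and C4 bears a trifluoromethyl group, so the two ends of the triple bond are alike. To reach `FC(F)(F)[C:3]1=[C:4](C(F)(F)F)[O:2][N:1](C2CC2)[CH2:6]1`, C6-C3 forms and O2-C4 forms. C6-N1 drops to a single bond. C3-C4 drops to a double bond. At the transition state the reacting atoms form a ring of five atoms.

The forecaster reasoned that the alkyne would have to bend and that the dipole would have to leave its flat shape. It reasoned that the trifluoromethyl groups should make the triple bond a willing partner for C6, but it expected their size to give some of that help back as the ring closes. It thought that a symmetric alkyne would offer no bias between its two ends. From this it guessed a barrier of middling height. For the reaction energy the forecaster argued that trading a triple bond for two new single bonds and a ring double bond should release a good deal of energy.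

A word on conventions: what follows is electronic energy at ωB97M-V/def2-TZVP on geometries from B3LYP-D3(BJ)/def2-SVP in the gas phase wherever nothing else is named, with each barrier counted from the separated molecules. For the saddle point the calculation finds a 2.1 kcal/mol barrier in electronic energy above the separated molecules at ωB97M-V/def2-TZVP//B3LYP-D3(BJ)/def2-SVP in the gas phase. The blind forecast of 13.0 kcal/mol for the barrier in electronic energy above the separated molecules at ωB97M-V/def2-TZVP//B3LYP-D3(BJ)/def2-SVP in the gas phase came out 10.9 kcal/mol too high. Across the whole step comes a -59.8 kcal/mol reaction energy in electronic energy between the separate, relaxed molecules of the two sides at ωB97M-V/def2-TZVP//B3LYP-D3(BJ)/def2-SVP in the gas phase. On the energy released: the blind forecast of -40.0 kcal/mol for the reaction energy in electronic energy between the separate, relaxed molecules of the two sides at ωB97M-V/def2-TZVP//B3LYP-D3(BJ)/def2-SVP in the gas phase came out 19.8 kcal/mol too high.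

From where is the climb counted? The two partners form a complex on the way in, and taking that as the starting point gives a 9.2 kcal/mol barrier in electronic energy above the complex of the two partners at ωB97M-V/def2-TZVP//B3LYP-D3(BJ)/def2-SVP in the gas phase. At the level of the geometries, counted from the complex of the two partners the barrier in electronic energy at B3LYP-D3(BJ)/def2-SVP in the gas phase is 10.0 kcal/mol higher than counted from the separated molecules. The depth of the complex is no sharp number here: in a double-zeta basis close partners borrow each other's basis functions, and that lowers both the complex and the transition state by a few kcal/mol against the separated molecules.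

Next, the method applied to the fixed structures: keeping the structures of the saddle point and of the minima on both sides as B3LYP-D3(BJ)/def2-SVP gave them, the barrier in electronic energy above the separated molecules in the gas phase is -2.9 kcal/mol at B3LYP-D3(BJ)/def2-SVP, 4.4 kcal/mol at B3LYP/6-31G(d), 2.6 kcal/mol at B3LYP-D3(BJ)/def2-TZVP, -0.7 kcal/mol at ωB97X-D/def2-SVP and 2.1 kcal/mol at ωB97M-V/def2-TZVP. For the triple-zeta variant of the geometry's own functional, set against B3LYP-D3(BJ)/def2-SVP, B3LYP-D3(BJ)/def2-TZVP//B3LYP-D3(BJ)/def2-SVP raises the barrier, counted from the separated molecules, by 5.4 kcal/mol, both in electronic energy in the gas phase. For the other functional in the small basis, set against B3LYP-D3(BJ)/def2-SVP, ωB97X-D/def2-SVP//B3LYP-D3(BJ)/def2-SVP raises the barrier, counted from the separated molecules, by 2.1 kcal/mol, both in electronic energy in the gas phase.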